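`[CH3:7][OH:1].COc1cccc(C[CH:8]=[O:3])c1`

Bonds H7-C8 and H1-O3 have to be made, and bonds H7-C7 and O1-H1 have to be broken, in `[CH3:7][OH:1].COc1cccc(C[CH:8]=[O:3])c1>>[CH2:7]=[O:1].COc1cccc(C[CH2:8][OH:3])c1`. As drawn, from left to right, this step is an uncatalysed transfer of two hydrogens from an alcohol to a carbonyl group.

Which molecule gives up the two hydrogens? The left-hand molecule is methanol. C7 bears three hydrogens, H7 among them, and is joined by a single bond to O1, which bears H1. The two hydrogens on the move therefore sit on neighbouring atoms. The other two hydrogens on C7 carry no label, and they stay on that carbon.

Which molecule takes them up? Its partner is an aldehyde. The carbonyl group is C8 double-bonded to O3, and O3 bears nothing else. C8 bears one hydrogen and a methylene group, and that methylene group joins it to a benzene ring. The ring carries a methoxy group meta to the methylene group. The ring, the methoxy group and the methylene carbon hold no label, and none of their bonds changes.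

Where does each hydrogen go? H7 passes from carbon to carbon: H7-C7 breaks and H7-C8 forms. H1 passes from oxygen to oxygen: O1-H1 breaks and H1-O3 forms.

What becomes of the two carbon-oxygen bonds, and what comes out? C7-O1 rises to a double bond, and C8-O3 drops to a single bond. The products are formaldehyde and a primary alcohol, whose C8 now bears two hydrogens and the hydroxyl group of O3 and the former H1.

Geometries from B3LYP-D3(BJ)/def2-SVP; on them electronic energies in the gas phase, barriers from the separated molecules. This step's barrier is 21.3 kcal/mol at B3LYP-D3(BJ)/def2-SVP and 30.0 kcal/mol at ωB97M-V/def2-TZVP: it moves by +8.7 kcal/mol. Eight of ten of the 75 steps of its class computed alike show a move between +8.6 kcal/mol and +9.8 kcal/mol, with a median of +9.1 kcal/mol: this step lies inside that span. For a next step of this class computed alike: add the class's median to the barrier at B3LYP-D3(BJ)/def2-SVP and allow for 0.7 kcal/mol: in eight of ten or more of these steps the sum lay that near the barrier at ωB97M-V/def2-TZVP. On this step itself 21.3 kcal/mol with the median added gives 30.4 kcal/mol, 0.4 kcal/mol from the 30.0 kcal/mol at ωB97M-V/def2-TZVP: within that allowance; with nothing added the two barriers lie 8.7 kcal/mol apart; this step is itself among the 75 steps counted.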